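In `Brc1ccc([C@@H:3]2[CH:1]=[CH:6][O:2]2)cc1>>Brc1ccc(/[CH:3]=[CH:1]\[CH:6]=[O:2])cc1`, a para-bromophenyl group and one hydrogen sit on C3, and C3 is bonded to both O2 and C1. C1 and C6 each carry one hydrogen and share a double bond, and O2 is bonded to C6. The molecule on the left holds a ring of four atoms, one of them oxygen. On the right that ring is gone: the aryl group sits on a carbon-carbon double bond, and the chain ends in an aldehyde group.

Reading across the arrow, O2-C3 breaks. O2-C6 rises to a double bond, C1-C3 rises to a double bond, and C6-C1 drops to a single bond, all in the same step.

As drawn, from left to right, this step is a four-electron ring opening of a 2H-oxete.

How high is the barrier to this change? And what becomes of that number when the kind of energy is changed, or the starting point of the count?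

One convention has to stand before any number. What follows is electronic energy at ωB97M-V/def2-TZVP on geometries from B3LYP-D3(BJ)/def2-SVP in the gas phase wherever nothing else is named, with each barrier counted from the reactant at its lowest located minimum. For this ring opening the calculation finds a barrier in electronic energy above the reactant at its lowest located minimum at ωB97M-V/def2-TZVP//B3LYP-D3(BJ)/def2-SVP in the gas phase that comes to 29.3 kcal/mol.

What happens once vibrations enter? Zero-point energy is the vibrational energy that a molecule keeps even in its lowest state. With that term included, the step has a barrier in electronic energy with zero-point energy above the reactant at its lowest located minimum at ωB97M-V/def2-TZVP//B3LYP-D3(BJ)/def2-SVP in the gas phase that comes to 27.6 kcal/mol.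

What of the thermal terms? Next in line stands a barrier in enthalpy above the reactant at its lowest located minimum at ωB97M-V/def2-TZVP//B3LYP-D3(BJ)/def2-SVP in the gas phase that comes to 27.6 kcal/mol.

Free energy opens two further questions: how are the low modes treated, and which standard state applies? The harmonic treatment brings a barrier in free energy (harmonic, 1 atm) above the reactant at its lowest located minimum at ωB97M-V/def2-TZVP//B3LYP-D3(BJ)/def2-SVP in the gas phase that comes to 28.2 kcal/mol. Turning to the other treatment of the low modes, the step shows a barrier in free energy (low modes after Grimme, 1 atm) above the reactant at its lowest located minimum at ωB97M-V/def2-TZVP//B3LYP-D3(BJ)/def2-SVP in the gas phase that comes to 27.8 kcal/mol.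

And the standard state? Taken per litre, the harmonic count comes out as a barrier in free energy (harmonic, 1 M) above the reactant at its lowest located minimum at ωB97M-V/def2-TZVP//B3LYP-D3(BJ)/def2-SVP in the gas phase that comes to 28.2 kcal/mol. On the same footing, the count with the other treatment stands as a barrier in free energy (low modes after Grimme, 1 M) above the reactant at its lowest located minimum at ωB97M-V/def2-TZVP//B3LYP-D3(BJ)/def2-SVP in the gas phase that comes to 27.8 kcal/mol.

From where is all this counted: from the reactant at its lowest located minimum, or from the minimum at the reactant end of the path? From the second of these, the saddle point has a barrier in electronic energy above the minimum at the reactant end of the path at ωB97M-V/def2-TZVP//B3LYP-D3(BJ)/def2-SVP in the gas phase that comes to 29.3 kcal/mol.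

Where does the step lead, once the ring has opened?

The path has a -30.9 kcal/mol reaction energy in electronic energy between the minima at the two ends of the path at B3LYP-D3(BJ)/def2-SVP in the gas phase.

The path also has a -22.5 kcal/mol reaction energy in electronic energy between the minima at the two ends of the path at ωB97M-V/def2-TZVP//B3LYP-D3(BJ)/def2-SVP in the gas phase.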